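A: Start with the reactant as drawn, `[CH2:2]=[C:3]([CH2:6][O:8][C:5](=[CH2:9])OC)CC(C)C`. C5 carries a methoxy group and O8, and it is double-bonded to the methylene carbon C9. O8 is bonded to the methylene carbon C6, which is joined to C3. C3 carries an isobutyl group and is double-bonded to the methylene carbon C2.

B: The substituents stand on C5 and C3, then, and C9, C2 and C6 are bare methylene groups. Which bonds change?

A: The new bond C9-C2 forms and O8-C6 breaks. C5-O8 rises to a double bond and C6-C3 rises to a double bond. C9-C5 drops to a single bond and C3-C2 drops to a single bond. With labels, the step is `CO[C:5]([O:8][CH2:6][C:3](CC(C)C)=[CH2:2])=[CH2:9]>>CO[C:5](=[O:8])[CH2:9][CH2:2][C:3](CC(C)C)=[CH2:6]`. The product `[CH2:6]=[C:3]([CH2:2][CH2:9][C:5](=[O:8])OC)CC(C)C` carries a methyl ester group and a methylene end at C6.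

B: Where is the fork, if both paths change the same bonds?

A: In the shape of the transition state. The reacting atoms C9, C5, O8, C6, C3 and C2 form a ring of six atoms. That ring is a boat on one path and a chair on the other. Both paths start from the same reactant and end at the same product.

B: What should one expect from the structures alone?

A: The forecaster reasoned that the boat would set the two partial pi systems face to face. It argued that the orbitals at the middle atoms C5 and C3 would repel each other there, with eclipsing along the forming and breaking bonds.

B: Could the substituents reverse that?

A: The forecaster judged that the unsubstituted ends C9, C2 and C6 could not flip the preference. The forecaster thought that the methoxy and isobutyl groups on the middle atoms would soften the gap somewhat and would leave the preference in place. The forecaster expected that the chair path would have the lower barrier by a clear margin.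

B: What follows is electronic energy at ωB97M-V/def2-TZVP on geometries from B3LYP-D3(BJ)/def2-SVP in the gas phase wherever nothing else is named, with each barrier counted from the reactant at its lowest located minimum. Concerning the two barriers, the blind forecast that the chair path would have the lower barrier holds: the barrier in electronic energy above the reactant at its lowest located minimum at ωB97M-V/def2-TZVP//B3LYP-D3(BJ)/def2-SVP in the gas phase on the boat path, 29.3 kcal/mol, is higher than that on the chair path, 26.1 kcal/mol. The blind forecast of 5.0 kcal/mol for the gap by which the chair path would lie below the other, both barriers taken in electronic energy above the reactant at its lowest located minimum at ωB97M-V/def2-TZVP//B3LYP-D3(BJ)/def2-SVP in the gas phase, came out 1.8 kcal/mol too large, which counts as a hit.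

A: In the calculation, the barrier in electronic energy above the reactant at its lowest located minimum at ωB97M-V/def2-TZVP//B3LYP-D3(BJ)/def2-SVP in the gas phase of the chair path lies 3.2 kcal/mol below that of the boat path, and the chair path is favoured over the boat path, of the paths computed.

B: What about the product side of each path?

A: The reaction energy in electronic energy between the separate, relaxed molecules of the two sides at ωB97M-V/def2-TZVP//B3LYP-D3(BJ)/def2-SVP in the gas phase on the boat path, -36.5 kcal/mol, and that on the chair path, -36.5 kcal/mol, are about the same.

B: Then on to the saddle points themselves. What do the changing bonds look like there?

A: The bond orders are of Wiberg's kind, in the IAO basis and the charges are IAO charges, at B3LYP-D3(BJ)/def2-SVP. The boat path comes to C9-C2 at 2.57 Å and O8-C6 at 1.88 Å at the boat transition state. The chair path comes to C9-C2 at 2.46 Å and O8-C6 at 1.86 Å at the chair transition state. At the boat transition state, O8-C6 is further along than C9-C2, and O8-C6 is further along than C9-C2 at the chair transition state. The transition state is early in both paths.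

B: What do the two saddle points share?

A: The two paths are about the same in the O8-C6 distance, the charge on C9, the charge on O8, the charge on C6 and the charge on C2, all at the transition state.

B: Which distance differs between the paths?

A: C9-C2 at the chair transition state, 2.46 Å, is shorter than that bond at the boat transition state, 2.57 Å.

B: Does the barrier go along with that distance here?

A: In this pair the lower barrier in electronic energy above the reactant at its lowest located minimum at ωB97M-V/def2-TZVP//B3LYP-D3(BJ)/def2-SVP in the gas phase goes with the shorter C9-C2 distance at the transition state.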